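The groups at the reacting atoms can be read from the drawing of the step, `O=C([C@H]1C[C@H:8]2[CH:6]=[N:2][C@@H:4]1[N:5]=[N:1]2)C(F)(F)F>>O=C([C@H]1C[CH:8]=[CH:6][N:2]=[CH:4]1)C(F)(F)F.[N:1]#[N:5]`. As drawn, from left to right, this step is a retro-Diels-Alder loss of dinitrogen from the bridged adduct of an azine and an alkene or allene. The reactant is a bicyclic molecule with bridgeheads C8 and C4, joined by three bridges of two atoms each. One bridge is N1-N5, drawn double, and a second is N2-C6, also drawn double. The third consists of a methylene carbon on C8 and, on C4, a ring carbon that carries the trifluoroacetyl group. The ketone carbon of that group thus stands two bonds from C4. Each bridgehead bears one hydrogen; C4 is further bonded to N2 and N5, and C8 to C6 and N1. Two bonds break: C8-N1 and N5-C4. N1 and N5 leave as dinitrogen, in which N1-N5 is a triple bond. C8-C6 rises to a double bond, C4-N2 rises to a double bond, and N2-C6 drops to a single bond. The new molecule has one six-membered ring with N2 as its nitrogen, and C8, C6 and C4 each bear one hydrogen. The two barriers are taken from the reactant at its lowest located minimum; one level serves throughout, B3LYP-D3(BJ)/def2-SVP in the gas phase, for geometries and harmonic frequencies too; in this class one molecule passes through the saddle point. Vibrations keep half a quantum each even at absolute zero: the zero-point energy; its change on the way to the saddle point goes into the barrier. The correction of -1.9 kcal/mol carries this step's electronic barrier, 7.8 kcal/mol, to the barrier with zero-point energy, 5.9 kcal/mol. The class is counted over 562 steps: their median correction is -1.9 kcal/mol, and four in five of them fall between -2.0 kcal/mol and -1.7 kcal/mol; the step told here lies inside that range. To estimate a further step of this class, take 1.9 kcal/mol off its electronic barrier and expect to be within 0.2 kcal/mol, as for at least four in five counted steps. Applied here the rule yields 5.9 kcal/mol, the calculation 5.9 kcal/mol; that leaves 0.0 kcal/mol, which is inside the margin.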